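I start with the drawing: `C1CC1C[C:8](CC1CC1)=[O+:7][O-:9].[OH2:1]>>C1CC1C[C:8](CC1CC1)([O:7][OH:9])[OH:1]`. C8 carries two cyclopropylmethyl groups and O7. O7 carries O9, the end oxygen. O7 bears the formal plus charge and O9 the formal minus charge. The cyclopropane rings stand one methylene away from C8, and C8 has no hydrogen of its own. The other molecule is plain water, with O1 at its centre and H1 as the hydrogen that moves.

As drawn, from left to right, this step is a gas-phase addition of the O-H bond of a single water or alcohol molecule across a carbonyl oxide.

Partner A is `[O-:9][O+:7]=[C:8](CC1CC1)CC1CC1`, which bears O7, C8 and O9, and partner B is `[OH2:1]`, which bears O1 and H1.

Now I list the changes. C8-O1 forms. O9-H1 forms. O1-H1 breaks. C8-O7 drops to a single bond. Two bonds form and one breaks. The product is `[OH:9][O:7][C:8]([OH:1])(CC1CC1)CC1CC1`, where O1 stays on C8 as a hydroxyl group and the former H1 sits on O9.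

Bond orders are Wiberg bond orders in the IAO basis and charges are IAO charges, at B3LYP-D3(BJ)/def2-SVP.

What would one expect from this drawing? The forecaster reasoned that the two alkyl groups would donate electron density into C8. It reasoned that this would reduce the electrophilicity of C8. The forecaster thought those groups would also hamper the approach of water. The forecaster concluded that the barrier should stand above that of the unsubstituted case. It reasoned that the basicity of O9 would pull H1 across. The forecaster judged that the two alkyl groups would tighten C8-O1 at the transition state. The forecaster expected O1-H1 to be stretched there. It concluded that O1-H1 should be further along than C8-O1.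

Now I go to the saddle point. It has a single imaginary frequency of 427i cm-1. Next I look at the three bonds there. The optimised structure has lengths of 2.03 Å for C8-O1 and 1.46 Å for O9-H1 and 1.08 Å for O1-H1 at the transition state. The forecast of 1.90 Å for C8-O1 was 0.13 Å too short, which counts as a hit. The forecast of 1.18 Å for O1-H1 was 0.10 Å too long, which counts as a hit.

I want to know how far the bonds have come. On average the three forming and breaking bonds stand at 27% of their change in bond order. Where does that put the saddle point? The transition state is early.

Now the hydrogen alone. Along the path O9-H1 and O1-H1 change together, and O9-H1 and O1-H1 are about equally far along at the transition state. The imaginary mode is my next question. O9-H1 makes up 61% of the stretching of the three forming and breaking bonds in the imaginary mode. I weigh the carbon attack against the loss of the old bond to hydrogen. The blind forecast that O1-H1 would be further along than C8-O1 at the transition state stays open: the calculation does not settle it. Does the path stop anywhere between its ends? The path runs in one stage.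

Which partner gives electrons? Partner B has given up 0.04 e of charge at the transition state, and partner A has taken up 0.04 e of charge at the transition state. The orbitals come next. The gap from the HOMO of partner A to the LUMO of partner B at B3LYP-D3(BJ)/def2-SVP, 7.1 eV, is larger than the gap from the HOMO of partner B to the LUMO of partner A at B3LYP-D3(BJ)/def2-SVP, 6.4 eV.

Now I turn to energy. Barriers are counted from the complex of the two partners; unless something else is named they are given in electronic energy, in the gas phase, at ωB97M-V/def2-TZVP//B3LYP-D3(BJ)/def2-SVP. What does it cost to bend each partner into shape? The electronic distortion energy of partner B at B3LYP-D3(BJ)/def2-SVP in the gas phase, 6.1 kcal/mol, is smaller than that of partner A, 18.8 kcal/mol. Opposite that cost I set an electronic interaction energy of -32.4 kcal/mol between the two distorted partners at the transition state at B3LYP-D3(BJ)/def2-SVP in the gas phase.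

How high is the climb? The calculation gives a barrier of 8.8 kcal/mol in electronic energy above the complex of the two partners at ωB97M-V/def2-TZVP//B3LYP-D3(BJ)/def2-SVP in the gas phase. The blind forecast of 13.0 kcal/mol for the barrier in electronic energy above the complex of the two partners at ωB97M-V/def2-TZVP//B3LYP-D3(BJ)/def2-SVP in the gas phase was 4.2 kcal/mol too high.

Where does the step end? I land on a -33.2 kcal/mol reaction energy in electronic energy between the minima at the two ends of the path at ωB97M-V/def2-TZVP//B3LYP-D3(BJ)/def2-SVP in the gas phase.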